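How high is the barrier of this step, and how long are the two forming bonds at its transition state: `C1CCCN(C(/[CH:4]=[CH:1]/c2cccs2)=O)C1.C1[CH:3]=[CH:8][CH:7]=[CH:6]1.FC(F)(F)c1cc(cc(C(F)(F)F)c1)NC(=S)Nc1cc(cc(C(F)(F)F)c1)C(F)(F)F>>N1(C(=O)[C@@H:4]2[C@H:3]3C[C@H:6]([CH:7]=[CH:8]3)[C@H:1]2c2cccs2)CCCCC1.S=C(Nc1cc(C(F)(F)F)cc(c1)C(F)(F)F)Nc1cc(cc(C(F)(F)F)c1)C(F)(F)F`?

The forecaster thought that the cyclopentadiene would add across the alkene of the substrate in a single concerted act, and that the diaryl thiourea would form no bond and would draw electron density out of the conjugated system through the amide carbonyl oxygen. The forecaster saw the structures, the changing bonds, the method and what was asked, and no number.

The reaction is a Diels-Alder reaction of an unsaturated carbonyl compound with a thiourea beside it.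

Let us read the drawing next. C1 carries the thiophene ring and C4 carries the amide carbonyl, while C6 and C3 are the two ends of the diene. In the product, C1-C6 and C4-C3 are new bonds, and the diaryl thiourea stands unchanged on the right.

Take the barrier now. The forecaster reasoned that the amide would be a weak acceptor because the piperidine nitrogen would donate into the carbonyl. It also reasoned that the ring conjugated with the alkene would stabilise the reactant, and that this gain should vanish as the alkene pyramidalised. The substituent at C1 was expected to hinder the approach. The forecaster expected these effects to push the barrier up and the thiourea to pull it down.

Now the geometry, as a forecast. The forecaster reasoned that the polarised carbonyl would make C1 the electrophilic end of the alkene, so C1-C6 should be the shorter forming bond. It expected charge to move from the diene into the amide as C1-C6 formed. The forecaster argued that the thiophene ring would hinder C1 and could stabilise positive character there, and that the acceptor would be only moderately activated. So the forecaster expected a moderately asynchronous transition state.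

Here is what the calculation has to say. Behind structures and energies stands a neural network potential, OrbMol v2. The potential aims to copy ωB97M-V/def2-TZVPD. A small network trained on related steps at the potential's target DFT level corrected both geometries and energies. Values are gas-phase electronic energy, measured from the minimum on the reactant side; at the start of the path the molecules form one complex.

The reactants face a 20.4 kcal/mol barrier, and the blind guess of 21.0 kcal/mol for the barrier turned out 0.6 kcal/mol too high. For the step as a whole the computation yields an energy of reaction of -21.1 kcal/mol, from start to end of the path, with the products still together as one complex. The barrier counts from one arrangement and conformer of the partners, and a lower one is not ruled out.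

Let us look at the bonds. The Wiberg bond orders were computed with GFN2-xTB. The alkene part of the transition state has C4-C1 with a bond order of 1.41 at the transition state. Its diene part has C6-C7 with a bond order of 1.44, C7-C8 with a bond order of 1.40 and C8-C3 with a bond order of 1.47. Between the partners stand C1-C6 with a bond order of 0.35 and C4-C3 with a bond order of 0.28.

Finally, the lengths you asked about. The product has a C1-C6 separation of 1.57 Å at the product end and C4-C3 measuring 1.57 Å at the end of the path. The optimised saddle point has C1-C6 at 2.13 Å at the saddle, and the guess of 2.10 Å for C1-C6 proved 0.03 Å too short. The other forming bond appears as C4-C3 measuring 2.28 Å in the transition structure, and the forecast of 2.40 Å for C4-C3 ended up 0.12 Å too long. The drawing leaves out a hydrogen bond from a hydrogen on nitrogen of the diaryl thiourea to a carbonyl oxygen, present at all three points. A hydrogen bond that is not drawn joins another hydrogen on nitrogen of the diaryl thiourea to a carbonyl oxygen at all three points. The carbonyl group on the alkene lies under the diene (endo), and the other approach is not told here.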